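The bonds to make and break carry their atom labels in this reaction: `COCCC[C:3](C)([CH3:7])[S@:2](C)=[O:6]>>COCCC[C:3](C)=[CH2:7].C[S:2][OH:6]`. As drawn, from left to right, this step is a sulfoxide syn elimination. H7-O6 has to form, and H7-C7 and C3-S2 have to break. The reactant, `COCCC[C:3](C)([CH3:7])[S@:2](C)=[O:6]`, is a sulfoxide with a stereocentre at S2, which holds O6, a methyl group and C3. C3 carries no hydrogen: its four partners are S2, C7, a second methyl group and a chain of three methylene carbons that ends in a methoxy group. C7 is a methyl carbon, and H7 is one of its three hydrogens. H7 passes from C7 to O6, the sulfoxide oxygen. C7-C3 rises to a double bond, and this gives `[CH2:7]=[C:3](C)CCCOC`, an alkene with a methylene end at C7. The other product, `C[S:2][OH:6]`, is methanesulfenic acid, in which S2 holds its methyl group and a single bond to O6, and O6 holds the former H7. One molecule goes in and two come out, and no atom carries a formal charge on either side. A barrier is counted from the reactant at its lowest located minimum; the geometries are those optimised in the gas phase, and a solvent model enters by single-point energies on them; every barrier here is an electronic energy at B3LYP-D3(BJ)/def2-SVP. The barrier of this step is 26.0 kcal/mol in a conductor-like polarizable continuum model of acetonitrile, 25.4 kcal/mol in the SMD (solvation model based on density) continuum model of acetonitrile: a change of -0.6 kcal/mol. Among the steps counted for the class, 117 in all, eight of ten shifts lie from -1.0 kcal/mol to -0.4 kcal/mol, around a median of -0.7 kcal/mol; this step is not one of the counted; it lies within that span. With a further step of the class in view, to get the barrier in the SMD model of acetonitrile, take 0.7 kcal/mol off the one in the conductor-like model of acetonitrile, plus or minus 0.3 kcal/mol, the farthest that the span runs from its median; the margin tells how well the one model's barrier can stand in for the other's, nothing on either model's accuracy. With this step's own numbers the rule reads 26.0 kcal/mol less 0.7 kcal/mol, or 25.3 kcal/mol, while the SMD model of acetonitrile gives 25.4 kcal/mol; the two lie 0.1 kcal/mol apart, inside the margin; with nothing taken off the gap would be 0.6 kcal/mol. On the same geometries the more reliable ωB97M-V/def2-TZVP puts this step's gas-phase barrier 10.0 kcal/mol higher than B3LYP-D3(BJ)/def2-SVP does.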